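Student: When a paper quotes a barrier for acetic acid adding across isobutene to close an oxetane ring, how high is that barrier at each level of theory used?

Tutor: Begin with the bonds. The reaction is `C[C:1](O)=[O:8].C[C:4](C)=[CH2:2]>>C[C:1]1(O)[O:8][C:4](C)(C)[CH2:2]1`. C1-C2 forms, joining the carbonyl carbon of `C[C:1](=[O:8])O` to the methylene end of `[CH2:2]=[C:4](C)C`. O8-C4 forms, joining the carbonyl oxygen to the alkene carbon that carries the two methyl groups. C4-C2 drops to a single bond, and C1-O8 drops to a single bond as well. The product `C[C:4]1(C)[CH2:2][C:1](C)(O)[O:8]1` keeps the hydroxyl group and one methyl group on C1. At the saddle point the reacting atoms C1, C2, C4 and O8 form a ring of four atoms.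

Now to your question. The saddle point and the minima on both sides were optimised once, and the other levels are single points on those structures. What does each of them say about the climb from the two free molecules? How does the number differ from the geometry's own level to the next one? And what is the share of the dispersion term?

A convention comes before any energy: the level is B3LYP-D3(BJ)/def2-SVP in the gas phase and the energies are given in electronic energy, unless something else is named; a barrier is counted from the separated molecules. With that settled, the barrier in electronic energy above the separated molecules in the gas phase, always with the saddle point and the minima on both sides as optimised at B3LYP-D3(BJ)/def2-SVP, comes to 52.5 kcal/mol at B3LYP-D3(BJ)/def2-SVP, 58.9 kcal/mol at B3LYP/def2-SVP and 53.9 kcal/mol at ωB97M-V/def2-TZVP.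

Two of these levels differ only in the dispersion correction, and at B3LYP-D3(BJ)/def2-SVP, in electronic energy, the D3(BJ) dispersion term lowers the barrier, counted from the separated molecules, by 6.4 kcal/mol.

That leaves the remaining level, set against the geometry's own: going from B3LYP-D3(BJ)/def2-SVP to ωB97M-V/def2-TZVP//B3LYP-D3(BJ)/def2-SVP, in electronic energy in the gas phase, raises the barrier, counted from the separated molecules, by 1.4 kcal/mol.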